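Take the two bonds that have to be made in `[CH2:6]=[N+:7]=[N-:5].FC(F)[C:8]#[CH:9]>>FC(F)[C:8]1=[CH:9][N:5]=[N:7][CH2:6]1`: C6-C8 and N5-C9. C6 is the methylene carbon of the diazo compound `[CH2:6]=[N+:7]=[N-:5]`, N5 is its terminal nitrogen, and N7 stands between the two. In `[CH:9]#[C:8]C(F)F` the triple bond joins C8, which carries the difluoromethyl group, to C9, which carries one hydrogen. You can read the direction of addition off the drawing: C6 goes to C8, so N5 has to go to C9. No atom leaves, and no bond is drawn as breaking outright. C6-N7 drops to a single bond, and C8-C9 drops to a double bond. N7-N5 is drawn double on both sides. Notice that C6 keeps its two hydrogens and C9 keeps its one. Now look at the formal charges: in `[CH2:6]=[N+:7]=[N-:5]` N7 bears a plus and N5 a minus, and in `FC(F)[C:8]1=[CH:9][N:5]=[N:7][CH2:6]1` both are neutral. Count the ring atoms of `FC(F)[C:8]1=[CH:9][N:5]=[N:7][CH2:6]1` for yourself: C6, N7, N5, C9 and C8 make five, with the difluoromethyl group still on C8.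

The step drawn here, read from left to right, is a 1,3-dipolar cycloaddition of a diazo compound to an alkyne.

You have the structures, so walk the path with me, from the reactant end towards the product end. We need two conventions for that. The bond orders are of Wiberg's kind, in the IAO basis. Unless something else is named, barriers are counted from the complex of the two partners and given in electronic energy, in the gas phase, at B3LYP-D3(BJ)/def2-SVP. The path runs in one stage.

Keep your eye on two pairs of atoms, C6 with C8 and N5 with C9, and on the energy beside them. Look at C6-C8 and N5-C9 here: the point at 25% of the stretch of the path in which the bonds change has an electronic energy at B3LYP-D3(BJ)/def2-SVP in the gas phase of 11.9 kcal/mol above the complex of the two partners, with 2.28 Å for C6-C8 (bond order 0.24), 2.44 Å for N5-C9 (0.19).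

Where does the transition state lie? The transition state is reached at 30% of the stretch of the path in which the bonds change.

How high is it? The calculation gives a 12.3 kcal/mol barrier at B3LYP-D3(BJ)/def2-SVP in the gas phase, in electronic energy, above the complex of the two partners, alongside a 13.8 kcal/mol barrier at ωB97M-V/def2-TZVP//B3LYP-D3(BJ)/def2-SVP in the gas phase, in electronic energy, above the complex of the two partners.

How far have the two forming bonds come at that top? At the transition state the two forming bonds stand, on average, at 25% of their change in bond order; under 40% counts as early and over 60% as late, so it is early; the per cent of the stretch measures something else, the place on the way.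

Now return to C6-C8 and N5-C9: the point at 73% of the stretch of the path in which the bonds change has an electronic energy at B3LYP-D3(BJ)/def2-SVP in the gas phase of 21.5 kcal/mol below the complex of the two partners, with 1.62 Å for C6-C8 (bond order 0.91), 1.96 Å for N5-C9 (0.74).

From the point at 73% of that stretch the energy has 31.9 kcal/mol yet to fall to the minimum at the product end of the path. The step as a whole has a -53.4 kcal/mol reaction energy at B3LYP-D3(BJ)/def2-SVP in the gas phase, in electronic energy, between the minima at the two ends of the path.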